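`C[Si](C)(C)[N:1]=[N+:6]=[N-:3].Fc1cccc([C:9]#[CH:7])c1`

Across four members that differ only in the group on C9, how far does the barrier to ring closure move, and which other quantity changes from member to member along with it?

The reaction of the 3-fluorophenyl member is drawn as `C[Si](C)(C)[N:1]=[N+:6]=[N-:3].Fc1cccc([C:9]#[CH:7])c1>>C[Si](C)(C)[n:1]1[n:6][n:3][c:9](-c2cccc(F)c2)[cH:7]1`. The azide `C[Si](C)(C)[N:1]=[N+:6]=[N-:3]` stands in all four members; the alkyne here is `[CH:7]#[C:9]c1cccc(F)c1`. Two bonds form in every member: N1-C7 joins the nitrogen that bears the silicon to the terminal carbon of the alkyne, and N3-C9 joins the end nitrogen of the azide to the alkyne carbon that bears the aromatic ring. The middle nitrogen, N6, stays bonded to N1 and N3, and C7 stays bonded to C9. The product `C[Si](C)(C)[n:1]1[cH:7][c:9](-c2cccc(F)c2)[n:3][n:6]1` therefore holds a ring of five atoms: N1, N6, N3, C9 and C7. At the transition state the reacting atoms form a ring of five atoms as well.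

What differs sits outside this ring. C9 carries a 3-fluorophenyl group in the member above, a 4-chlorophenyl group in `[CH:7]#[C:9]c1ccc(Cl)cc1`, a 4-bromophenyl group in `[CH:7]#[C:9]c1ccc(Br)cc1` and a 4-pyridyl group in `[CH:7]#[C:9]c1ccncc1`. Each of these groups is a ring of six atoms, joined to C9 by one bond from its attachment carbon. Three members share a carbon ring with a halogen on it. In the 4-chlorophenyl and 4-bromophenyl members the halogen stands on the ring carbon opposite the attachment carbon, and in the 3-fluorophenyl member the fluorine stands on a ring carbon two bonds from the attachment carbon. The 4-pyridyl member carries no halogen; a nitrogen takes the ring position opposite the attachment carbon. The azide part and C7 with its hydrogen are drawn alike in all four.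

How high is the barrier for each member? Energies are given in electronic energy at ωB97M-V/def2-TZVP//B3LYP-D3(BJ)/def2-SVP in the gas phase and a barrier is counted from the complex of the two partners, unless something else is named. Setting neighbours side by side, the barrier in electronic energy above the complex of the two partners at ωB97M-V/def2-TZVP//B3LYP-D3(BJ)/def2-SVP in the gas phase for the 3-fluorophenyl member, 27.8 kcal/mol, and that for the 4-chlorophenyl member, 28.0 kcal/mol, are about the same. In the second pair, the barrier in electronic energy above the complex of the two partners at ωB97M-V/def2-TZVP//B3LYP-D3(BJ)/def2-SVP in the gas phase for the 4-bromophenyl member, 27.1 kcal/mol, and that for the 4-pyridyl member, 26.8 kcal/mol, are about the same. The four values span a range of 1.2 kcal/mol between the lowest and the highest value of the barrier in electronic energy above the complex of the two partners at ωB97M-V/def2-TZVP//B3LYP-D3(BJ)/def2-SVP in the gas phase in the series.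

All four products share the same ring and carry their different groups on C9. Does the reaction energy change from member to member along with the barrier? The calculation assigns a reaction energy for the 3-fluorophenyl member of -63.3 kcal/mol in electronic energy between the minima at the two ends of the path at ωB97M-V/def2-TZVP//B3LYP-D3(BJ)/def2-SVP in the gas phase. Beside it stands a reaction energy for the 4-chlorophenyl member of -62.9 kcal/mol in electronic energy between the minima at the two ends of the path at ωB97M-V/def2-TZVP//B3LYP-D3(BJ)/def2-SVP in the gas phase. With bromine on the ring comes a reaction energy for the 4-bromophenyl member of -63.7 kcal/mol in electronic energy between the minima at the two ends of the path at ωB97M-V/def2-TZVP//B3LYP-D3(BJ)/def2-SVP in the gas phase. With the ring nitrogen comes a reaction energy for the 4-pyridyl member of -64.2 kcal/mol in electronic energy between the minima at the two ends of the path at ωB97M-V/def2-TZVP//B3LYP-D3(BJ)/def2-SVP in the gas phase.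

The two new bonds differ in what they join: N1-C7 links a nitrogen bearing silicon to a carbon bearing hydrogen, and N3-C9 links an end nitrogen to a carbon bearing the aromatic ring. Does that difference show in the lengths at the saddle point, and do the lengths shift from member to member? N3-C9 at the transition state of the 3-fluorophenyl member, 2.23 Å, is longer than N1-C7, 2.11 Å. The optimised structures carry N1-C7 at 2.12 Å and N3-C9 at 2.23 Å at the transition state of the 4-chlorophenyl member and N1-C7 at 2.12 Å and N3-C9 at 2.23 Å at the transition state of the 4-bromophenyl member. N3-C9 at the transition state of the 4-pyridyl member, 2.24 Å, is longer than N1-C7, 2.10 Å.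

A length is one measure of a forming bond, and bond order is another. How far has each new bond come at the saddle point? Bond orders are Wiberg bond orders in the IAO basis, at B3LYP-D3(BJ)/def2-SVP. In the calculation, N1-C7 has made 25% of its change in bond order at the transition state of the 3-fluorophenyl member, while N3-C9 has made 22% of its change in bond order. At the transition state of the 3-fluorophenyl member, N1-C7 and N3-C9 are about equally far along. The halogens opposite the attachment carbon give the same picture of the two bonds: at the transition state of the 4-chlorophenyl member, N1-C7 and N3-C9 are about equally far along, and N1-C7 and N3-C9 are about equally far along at the transition state of the 4-bromophenyl member. Turning to the ring with nitrogen, N1-C7 has made 26% of its change in bond order at the transition state of the 4-pyridyl member, and N3-C9 has made 22% of its change in bond order. At the transition state of the 4-pyridyl member, N1-C7 and N3-C9 are about equally far along.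

Where, then, does the saddle point lie along the path? For this series, the transition state is early in all four members.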